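Question: for the fragmentation `C[C:8](C)([C:2]#[CH:6])[O:1][CH3:3]>>[O:1]=[CH2:3].C[C:8](C)=[C:2]=[CH2:6]`, what would be forecast from the structures alone for the barrier, for the lengths of the breaking bonds and for the look of the transition state, and what does the calculation give for each?

The forecaster thought of a hydrogen handed round a ring. The forecaster pictured H3 held between the methyl carbon C3 and the terminal alkyne carbon C6 while the ether bond at C8 gives up. For the barrier, the forecaster reasoned from the usual height for fragmentations of propargyl ethers and then weighed corrections. The two methyl groups on C8 were expected to stabilise a partial positive character there as O1-C8 stretches, and that should take something off the barrier. The forecaster argued that a pure density functional with a small basis set tends to give low barriers for hydrogen transfers of this kind. The forecaster expected that the loss of a carbon-hydrogen stretch would remove some zero-point energy as well. Against these, the forecaster reasoned that the alkyne would have to bend so that C6 could reach H3, and that this bending would add a cost. For the lengths, the forecaster thought that the tertiary propargylic centre should allow O1-C8 to be stretched a good deal at the saddle point. H3 was expected to sit close to the middle between its two carbons. With one bond stretched and the hydrogen near the middle, the forecaster judged that the transition state would be central.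

What the drawn structures themselves show is this. In the reactant `C[C:8](C)([C:2]#[CH:6])[O:1][CH3:3]`, O1 links the methyl carbon C3 to the quaternary carbon C8, which bears two methyl groups and the alkyne C2-C6. On the product side stand `[O:1]=[CH2:3]` and `C[C:8](C)=[C:2]=[CH2:6]`. Between the two pictures C6-H3 forms, C3-H3 breaks and O1-C8 breaks. C3-O1 rises to a double bond, and C8-C2 rises to a double bond. C2-C6, a triple bond in the reactant, is drawn as a double bond in the allene. At the transition state the reacting atoms form a ring of six atoms.

The data set of Grambow, Pattanaik and Green gives the saddle point and the energies at B97-D3/def2-mSVP: electronic energies with zero-point energy in the gas phase, each side as the set optimised it, the molecules of a side together as one complex. Ours, at B3LYP-D3(BJ)/def2-SVP on the set's geometries, are the bond orders (Wiberg, IAO basis), the IAO charges and any energy named at that level. The set checked that the motion of the imaginary mode fits the bonds that change, and it reports no path followed down from the saddle point.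

The hydrogen comes up as the opening item of the answer. The optimised reactant has C3-H3 measuring 1.10 Å in the reactant, and the saddle point has C3-H3 measuring 1.30 Å at the transition state. The forecast of 1.32 Å for C3-H3 was 0.02 Å too long, which counts as a hit. On the other side of H3, the new bond appears as C6-H3 measuring 1.40 Å, against C6-H3 measuring 1.09 Å in the products' complex.

Next the ether bond. The computed geometries show O1-C8 measuring 1.44 Å in the reactant and O1-C8 measuring 1.88 Å at the transition state. On this length: the forecast of 2.05 Å for O1-C8 was 0.17 Å too long.

How far has each bond come in bond order? For the two bonds to hydrogen, C6-H3 has made 42% of its change in bond order, and C3-H3 has made 43% of its change in bond order. For the ether bond, O1-C8 has made 51% of its change in bond order. The three bonds that only change their order appear as C3-O1 with a bond order of 1.32, C8-C2 with a bond order of 1.34 and C2-C6 with a bond order of 2.36. As an overall figure, on average the three forming and breaking bonds stand at 45% of their change in bond order, and the calculation adds a synchronicity of 0.93 at the transition state. As to the look of the saddle point, the blind forecast that the transition state would be central holds: the transition state is central.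

The vibrational analysis shows a single imaginary frequency of 845i cm-1.

Now the energies. Between reactant and products lies a -7.3 kcal/mol reaction energy. The way back has a 35.4 kcal/mol reverse barrier above the products' complex. In the forward direction the data set has a barrier above the reactant that comes to 28.1 kcal/mol. The blind forecast of 37.0 kcal/mol for the barrier was 8.9 kcal/mol too high.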